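Take the groups on the reacting atoms, and read them off this drawing: `C/[N:4]=[CH:3]/[CH-:9][N+:5]#[C:8]C1CCCC1>>C[n:4]1[cH:3][cH:9][n:5][c:8]1C1CCCC1`. The step drawn here, read from left to right, is a ring closure of a C-imidoyl nitrile ylide to an imidazole. What sits on N4? A methyl group, and a double bond joins N4 to C3. What sits on C8? A cyclopentyl group, and a triple bond joins C8 to N5. C3 and C9 each carry one hydrogen. C3 is bonded to C9, and C9 to N5, so you have an open chain running from N4 to C8. Where are the formal charges? C9 carries the negative one and N5 the positive one, and the imidazole carries none. Which new bond do you need? C8-N4 forms, and it closes a five-membered ring of N4, C3, C9, N5 and C8. Now write the imidazole with localised bonds. C3-N4 drops to a single bond, C9-C3 rises to a double bond, and C8-N5 goes from a triple bond to a double bond. A barrier is counted from the reactant at its lowest located minimum; nothing was optimised in a solvent model: the gas-phase geometries are kept, and the energy in such a model is computed on them as they are; one level serves throughout, B3LYP-D3(BJ)/def2-SVP, and the energies are electronic. This step has a barrier of 3.7 kcal/mol in the gas phase and one of 4.2 kcal/mol in a conductor-like polarizable continuum model of acetonitrile, and the shift is +0.5 kcal/mol. Taking the 64 counted steps of the class together, the median shift of the barrier is +0.9 kcal/mol; eight of ten lie between +0.4 kcal/mol and +1.3 kcal/mol; this step is one of the counted; it lies within that span. As for a further step of this class, the barrier in the conductor-like model of acetonitrile is estimated as the one in the gas phase plus 0.9 kcal/mol; the margin that goes with the estimate is 0.5 kcal/mol, the span's greatest distance from the median; the margin is on the shift alone, not on how true the continuum model is; with 0.5 kcal/mol of margin on 0.9 kcal/mol, eight cases of ten share the sign of the shift, while its size runs from +0.4 kcal/mol to +1.3 kcal/mol. With this step's own numbers the rule reads 3.7 kcal/mol plus 0.9 kcal/mol, or 4.6 kcal/mol, while the conductor-like model of acetonitrile gives 4.2 kcal/mol; the gap, 0.4 kcal/mol, lies inside the margin; had nothing been added, 0.5 kcal/mol would lie between the two.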